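Start with the groups at the reacting atoms, which you can read straight off the drawing: `COC(=O)[C:2]#[N+:8][N-:6]C.FC(F)(F)[C:9]#[N:1]>>COC(=O)[c:2]1[n:8][n:6](C)[c:9](C(F)(F)F)[n:1]1`. As drawn, from left to right, this step is a 1,3-dipolar cycloaddition of a nitrile imine to a cyano group.

What stands on the left? Two molecules. One of them, `C[N-:6][N+:8]#[C:2]C(=O)OC`, has a chain of three reacting atoms, C2, N8 and N6, joined by the triple bond C2-N8 and the single bond N8-N6. N8 carries the formal positive charge and N6 the formal negative charge. At one end of the chain, C2 carries a methyl ester group; at the other end, N6 carries a methyl group. The other molecule, `[N:1]#[C:9]C(F)(F)F`, has the triple bond N1-C9, and C9 carries a trifluoromethyl group. And what stands on the right? One molecule, `COC(=O)[c:2]1[n:1][c:9](C(F)(F)F)[n:6](C)[n:8]1`, with a five-membered ring of three nitrogens and two carbons and no formal charges. The ring runs C2, N8, N6, C9, N1 and back to C2. Which bonds are new? Two: C2-N1 forms between the ester-bearing carbon and the cyano nitrogen, and N6-C9 forms between the methyl-bearing nitrogen and the cyano carbon. Which bonds are gone? No pair of bonded atoms comes apart. Written with localised bonds, the ring has C2-N8 and N1-C9 each dropped to a double bond.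

The class is one in which two molecules become one; a reaction energy here is the product side's energy less the reactant side's, taken between the separate, relaxed molecules of the two sides; the level is B3LYP-D3(BJ)/def2-SVP in the gas phase, for geometries and harmonic frequencies too; each species counts as an ideal gas at 1 atm, 298.15 K. This step's reaction energy is -90.6 kcal/mol in electronic energy and -72.1 kcal/mol in free energy: a correction of +18.5 kcal/mol. By itself the entropy term is +14.8 kcal/mol: of two molecules' translation and rotation only one molecule's is left in the product; zero-point energy and thermal enthalpy make up the other +3.7 kcal/mol of the correction. Class aside, over 22,021 computed steps in which two molecules become one, none larger than 28 non-hydrogen atoms, the correction has a median of +18.1 kcal/mol, and four in five lie between +16.1 kcal/mol and +19.7 kcal/mol; a step of an unknown class can go by this: add 18.1 kcal/mol to its electronic reaction energy, give or take 2.0 kcal/mol. That count is mostly of cycloadditions, though, and a whole class of any kind can lie outside its margin, often at about 15 kcal/mol. For the 63 steps counted in this class alone the correction has a median of +19.5 kcal/mol and spans +18.5 kcal/mol to +20.3 kcal/mol in four cases of five; this step's own correction lies at the lower end of that range. The finer rule puts the reaction energy in free energy of a further step of the class at its electronic reaction energy plus 19.5 kcal/mol, margin 1.0 kcal/mol (how far that range reaches from its median); what the margin covers is the correction's spread, not the error of a reaction energy. On this step the coarser rule gives -72.5 kcal/mol against -72.1 kcal/mol computed: 0.4 kcal/mol apart, inside the coarser rule's margin of 2.0 kcal/mol. With the class known, -90.6 kcal/mol plus 19.5 kcal/mol comes to -71.1 kcal/mol, which leaves 1.0 kcal/mol to the computed -72.1 kcal/mol, inside the class's margin of 1.0 kcal/mol; on this step the rule by the count of molecules is the closer of the two.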